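What is happening in this reaction, bond by bond, and how high is its barrier?

Here is the reaction as drawn, with labels on the reacting atoms: `C[C:6]1=[C:8](c2c(F)c(F)c(F)c(F)c2F)[C@@H:3]2CC[C@H:1]1[C:5]2=[O:4]>>C[C:6]1=[CH:1]CC[CH:3]=[C:8]1c1c(F)c(F)c(F)c(F)c1F.[C-:5]#[O+:4]`. The step drawn here, read from left to right, is a cheletropic loss of carbon monoxide from a cyclic ketone to a diene.

Start with the groups. C6 and C8 share the ring double bond of the ketone. C6 carries a methyl group, and C8 carries a pentafluorophenyl group, an aryl ring with fluorine on each of its five carbons that are free of the link to C8. C3 stands next to C8, and C1 stands next to C6; each of these two carbons bears one hydrogen. C5 is the carbonyl carbon, double-bonded to O4 and single-bonded to C1 and C3, and it carries nothing else. Two methylene groups link C3 to C1 on the other side, and no bond to them changes.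

Now the rings. C6, C8, C3, the two methylene carbons and C1 make a six-membered ring. C5 spans that ring as a one-atom bridge between C1 and C3, and each of the two five-membered rings drawn through it contains C1, C5 and C3.

Two bonds break: C3-C5 and C1-C5. No bond forms between atoms that were apart. The other changes are changes of order: C3-C8 rises to a double bond, C6-C1 rises to a double bond, and C8-C6 drops to a single bond. C5-O4, a double bond in the ketone, is drawn as a triple bond in `[C-:5]#[O+:4]`, with a formal negative charge on C5 and a formal positive charge on O4.

The six-membered ring remains in the diene `C[C:6]1=[CH:1]CC[CH:3]=[C:8]1c1c(F)c(F)c(F)c(F)c1F`, now free of its bridge: C1 and C3 each bear one hydrogen and a ring double bond, with the methyl group on C6 and the pentafluorophenyl group on C8.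

Both barriers count from the reactant at its lowest located minimum, at B3LYP-D3(BJ)/def2-SVP, with geometries and harmonic frequencies of that level, as an ideal gas at 298.15 K and 1 atm; in this class one molecule passes through the saddle point. From electronic to Gibbs free energy a barrier adds three changes: zero-point energy, thermal enthalpy, and entropy times minus the temperature. 37.3 kcal/mol in electronic energy, 33.8 kcal/mol in free energy: a correction of -3.5 kcal/mol. The entropy term alone comes to -1.4 kcal/mol: a single molecule keeps its translation and nearly all its rotation on the way to the saddle point. 383 reactions of the class are counted: their median correction is -3.0 kcal/mol, and four of five run from -3.6 kcal/mol to -2.4 kcal/mol; here it lies inside that range. What to try on a further reaction of the class: take off 3.0 kcal/mol, allow a margin of 0.6 kcal/mol; at least four cases in five stayed inside that. 37.3 kcal/mol less 3.0 kcal/mol leaves 34.3 kcal/mol; computed: 33.8 kcal/mol; the gap, 0.5 kcal/mol, lies inside the margin.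

How often such an estimate holds was counted on some computed cases of the class; for further cases it may hold less often.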